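In `CCOC(=O)[C:8](=[CH2:7])[CH2:4][O:9][S@:2](C)=O>>CCOC(=O)[C:8]([CH2:7][S@@:2](C)(=O)=[O:9])=[CH2:4]`, the bond C7-S2 has to be made and the bond C4-O9 has to be broken. The step drawn here, read from left to right, is a [2,3] rearrangement of an allyl sulfinate to an allyl sulfone. The reactant, `[CH2:7]=[C:8]([CH2:4][O:9][S@:2](C)=O)C(=O)OCC`, is an ethyl ester. Its carbon C8 has three partners: the carbonyl carbon of the ester group, the terminal methylene carbon C7, joined by a double bond, and the methylene carbon C4, joined by a single bond. C4 carries O9, and O9 links C4 to the sulfur S2. S2 has three partners in this molecule: O9, a methyl group and one doubly bonded oxygen. It is drawn as a stereocentre with a defined configuration. The product, `[CH2:4]=[C:8]([CH2:7][S:2](C)(=O)=[O:9])C(=O)OCC`, is also an ethyl ester, and it carries a methyl sulfone group. C7-C8 drops to a single bond, and C8-C4 rises to a double bond, which makes C4 the terminal methylene carbon of this molecule. O9-S2 rises to a double bond. S2 has four partners on this side: C7, O9, the methyl group and the other oxygen, with both oxygens doubly bonded. The reacting atoms C7, C8, C4, O9 and S2 form a ring of five atoms at the transition state. Each reaction energy is taken between the reactant and the product, each at its lowest located minimum; all energies are electronic energies in the gas phase; both levels are run on one set of geometries, from B3LYP-D3(BJ)/def2-SVP. This step's reaction energy is -10.2 kcal/mol at M06-2X/def2-TZVP and -12.1 kcal/mol at ωB97M-V/def2-TZVP: a shift of -1.9 kcal/mol. For this class (97 counted steps), the median shift is -2.1 kcal/mol and eight of ten fall between -2.4 kcal/mol and -1.8 kcal/mol; this step is among those counted and lies inside that span. With a further step of this class in hand, take 2.1 kcal/mol off its reaction energy at M06-2X/def2-TZVP to estimate the one at ωB97M-V/def2-TZVP, usually to within 0.3 kcal/mol, as far as that span reaches from the median; that margin is on the change of level alone. Applied to this step, the rule turns -10.2 kcal/mol into -12.3 kcal/mol (less 2.1 kcal/mol); the calculation at ωB97M-V/def2-TZVP has -12.1 kcal/mol; the difference, 0.2 kcal/mol, is inside the margin.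

How often such an estimate holds was counted on some computed cases of the class; for further cases it may hold less often.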